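Notes to self on this one. The forecaster saw the structures, the bonds that change, the level and the medium, and it saw no number of the calculation. The step as drawn: `C[Se][C@H]1C[C@:9]2(C)[N:2]=[CH:1][C@H:6]1[N:4]=[N:8]2>>C[Se][C@H]1C[C:9](C)=[N:2][CH:1]=[CH:6]1.[N:4]#[N:8]`

As drawn, from left to right, this step is a retro-Diels-Alder loss of dinitrogen from the bicyclic adduct of an azine and an alkene.

Reading the drawing first. The reactant is bicyclic, and C9 and C6 are its two bridgeheads. C9 carries a methyl group and is bonded to N2 and N8. C6 carries a hydrogen and is bonded to N4 and C1, and its remaining neighbour is the carbon that bears the selenium. Three bridges link the two bridgeheads: N8 and N4 joined by a double bond, N2 and C1 joined by a double bond, and the two-carbon bridge with the selenium group. C9-N8 and N4-C6 break, and N8-N4 rises to a triple bond, which leaves dinitrogen. The organic product is a six-membered ring. In that ring C9-N2 rises to a double bond, C6-C1 rises to a double bond, and C1-N2 drops to a single bond.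

The forecaster reasoned that dinitrogen would be an exceptionally stable fragment to form, and that the step would release a great deal of energy. The forecaster expected the double bond between C1 and N2 to conjugate with the new unsaturation at both bridgeheads and to ease the barrier. From these points it guessed one figure for the barrier.

The forecaster pictured the two breaking bonds as unequal. It reasoned that C9 would develop a tertiary centre stabilised by its link to N2. The bond at the secondary bridgehead C6 was thought to lag. It guessed a length for each bond, with C9-N8 the longer of the two.

The forecaster argued that so good a leaving fragment and so strong a release of energy would keep the transition state from being late. The forecaster concluded that the transition state would be central.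

Now the calculation. It locates a saddle point with a single imaginary frequency of 495i cm-1, and the path has a single stage.

Energies next: unless something else is named, an energy here is an enthalpy at B3LYP-D3(BJ)/def2-TZVP on geometries from B3LYP-D3(BJ)/def2-SVP in the gas phase, and a barrier is counted from the reactant at its lowest located minimum. For the whole step there is a reaction energy in enthalpy between the separate, relaxed molecules of the two sides at B3LYP-D3(BJ)/def2-TZVP//B3LYP-D3(BJ)/def2-SVP in the gas phase that comes to -44.1 kcal/mol.

Solvent models come in here. Going from the gas phase to the SMD (solvation model based on density) continuum model of acetonitrile at B3LYP-D3(BJ)/def2-SVP, in electronic energy, raises the barrier, counted from the reactant at its lowest located minimum, by 1.5 kcal/mol. For the other solvent, going from the gas phase to the SMD (solvation model based on density) continuum model of toluene at B3LYP-D3(BJ)/def2-SVP, in electronic energy, moves the barrier, counted from the reactant at its lowest located minimum, by 0.8 kcal/mol, which counts as about the same.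

Back to the height of the climb across the methods: on the geometries optimised at B3LYP-D3(BJ)/def2-SVP, the saddle point's and those of the minima on both sides, the barrier in enthalpy above the reactant at its lowest located minimum in the gas phase comes to 6.4 kcal/mol at B3LYP-D3(BJ)/def2-SVP, 5.3 kcal/mol at B3LYP/6-31G(d), 6.3 kcal/mol at B3LYP-D3(BJ)/6-31G(d), 9.7 kcal/mol at PBE0-D3(BJ)/def2-SVP and 4.8 kcal/mol at B3LYP-D3(BJ)/def2-TZVP. The blind forecast of 30.0 kcal/mol for the barrier in enthalpy above the reactant at its lowest located minimum at B3LYP-D3(BJ)/def2-TZVP//B3LYP-D3(BJ)/def2-SVP in the gas phase lies 25.2 kcal/mol over the calculated value.

Then the geometry of the breaking bonds. The bond at the methyl-bearing bridgehead goes from a C9-N8 distance of 1.52 Å at the reactant end of the path to a C9-N8 distance of 1.80 Å at the transition state. The forecast of 2.15 Å for C9-N8 is 0.35 Å longer than the calculated value.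

The bond at the other bridgehead goes from an N4-C6 distance of 1.51 Å at the reactant end of the path to an N4-C6 distance of 1.83 Å at the transition state. The forecast of 1.95 Å for N4-C6 is 0.12 Å longer than the calculated value and counts as a hit.

For the electronic side of the saddle point, a note on terms: the bond orders are of Wiberg's kind, in the IAO basis and the charges are IAO charges, at B3LYP-D3(BJ)/def2-SVP. The bond order of C9-N8 at the transition state, 0.57, and that of N4-C6, 0.58, are about the same. The departing nitrogen pair shows a bond order of 2.32 for N8-N4 at the transition state. The ring bonds show a bond order of 1.24 for C9-N2, a bond order of 1.23 for C6-C1 and a bond order of 1.60 for C1-N2.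

The motion of the saddle point is worth writing down too: C9-N8 makes up 45% of the stretching of the two breaking bonds in the imaginary mode, and N4-C6 makes up 55% of the stretching of the two breaking bonds in the imaginary mode. Along the path N4-C6 and C9-N8 change together. At the transition state, N4-C6 and C9-N8 are about equally far along. C9-N8 stands at 37% of its change in bond order at the transition state, and N4-C6 stands at 38% of its change in bond order. On average the two breaking bonds stand at 37% of their change in bond order.

On where the saddle point sits along the path: the blind forecast that the transition state would be central does not hold: the saddle point is early.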